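A: Start from the drawing, `C[C@H:9]([OH:4])[C:2](O)(O)[NH:6]O>>C[C@@H:9]([NH:6]O)[C:2](O)(O)[OH:4]`. C9 carries a methyl group, a hydrogen and the hydroxyl oxygen O4. Its neighbour C2 carries two further hydroxyl groups and the nitrogen N6, which itself bears a hydroxyl group.

B: And in the product O4 and N6 have traded carbons.

A: Yes. C9-N6 forms and C2-O4 forms, while C9-O4 breaks and C2-N6 breaks. The four reacting atoms C9, C2, O4 and N6 make a ring of four atoms at the transition state, and the stereodescriptor at C9 changes between `C[C@H](O)C(O)(O)NO` and `C[C@@H](NO)C(O)(O)O`.

B: What would one expect from that alone?

A: The forecaster reasoned that both migrating groups would have to bridge the two carbons at once. It reasoned that such an arrangement should be costly with no catalyst at hand.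

B: And the sequence?

A: The forecaster argued that positive character developing at C2 would be spread over the lone pairs of its two hydroxyl oxygens. The forecaster thought that the nitrogen group should leave readily, and that C9 could offer no comparable support. C2-N6 was therefore expected to loosen ahead of the arrival of N6 at C9.

B: So where should the saddle point sit?

A: The forecaster pictured it roughly midway between the two ends, with the nitrogen transfer expected to be still outstanding. The forecaster concluded that the two migrations would be offset, so that the bond changes should fall into two consecutive stages over one saddle.

B: Then conventions, and onto the path.

A: On energies, energies are given in electronic energy at B3LYP-D3(BJ)/def2-SVP in the gas phase, unless something else is named, and a barrier is counted from the minimum at the reactant end of the path. On the electronic descriptors, the charges are IAO charges and the bond orders are of Wiberg's kind, in the IAO basis.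

B: Look at the four-atom ring near the reactant end. Where do the atoms stand?

A: In the calculation, at 24% of the stretch of the path in which the bonds change the electronic energy at B3LYP-D3(BJ)/def2-SVP in the gas phase is 44.1 kcal/mol above the minimum at the reactant end of the path, with C9-N6 at 2.64 Å (bond order 0.02), C2-O4 at 2.34 Å (0.04), C9-O4 at 1.42 Å (0.95), C2-N6 at 2.18 Å (0.52).

B: Which of the two bonds to nitrogen moves when?

A: On the sequence: the blind forecast that C2-N6 would change before C9-N6 along the path holds: along the path C9-N6 lags behind C2-N6.

B: The two bonds to O4 are next to ask about, relative to the departure of nitrogen.

A: For the breaking one, along the path C2-N6 changes before C9-O4. For the forming one, along the path C2-O4 lags behind C2-N6.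

B: Is there a pause between these events?

A: The blind forecast that the path would run in two stages does not hold: the path runs in one stage.

B: Where is the top?

A: By the computed path, the transition state comes at 61% of the stretch of the path in which the bonds change. As to its character, the blind forecast that the transition state would be central holds: judged by how far the bond changes have come, the transition state is central.

B: How high is it?

A: The path's own summit amounts to a barrier of 80.2 kcal/mol in electronic energy above the minimum at the reactant end of the path at B3LYP-D3(BJ)/def2-SVP in the gas phase. A single point on the same geometry yields a barrier of 85.3 kcal/mol in electronic energy above the minimum at the reactant end of the path at ωB97M-V/def2-TZVP//B3LYP-D3(BJ)/def2-SVP in the gas phase.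

B: And against the estimate made from the structures?

A: Concerning the height, the blind forecast of 55.0 kcal/mol for the barrier in electronic energy above the minimum at the reactant end of the path at B3LYP-D3(BJ)/def2-SVP in the gas phase was 25.2 kcal/mol too low.

B: Finish with the product end. What do the ring atoms look like there?

A: Close to the end, at 99% of the stretch of the path in which the bonds change the electronic energy at B3LYP-D3(BJ)/def2-SVP in the gas phase is 19.0 kcal/mol above the minimum at the reactant end of the path, with C9-N6 at 1.54 Å (bond order 0.96), C2-O4 at 1.60 Å (0.80), C9-O4 at 2.28 Å (0.03), C2-N6 at 2.51 Å (0.01).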